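Which bonds change in the step `C[N+:6](=[CH2:8])[N-:1]C(=O)c1ccccc1.CS[C:4]#[CH:2]>>CS[C:4]1=[CH:2][CH2:8][N:6](C)[N:1]1C(=O)c1ccccc1`, and where does the shift of its computed barrier stand within its class? As drawn, from left to right, this step is a 1,3-dipolar cycloaddition of an azomethine imine to an alkyne.

Two bonds form, C8-C2 and N1-C4, and no drawn bond breaks. C8-N6 drops to a single bond, and C2-C4, drawn triple in the alkyne, is drawn double in the product.

The first molecule, `[CH2:8]=[N+:6](C)[N-:1]C(=O)c1ccccc1`, contains a chain of three atoms: C8, N6 and N1. C8 is a methylene end, double-bonded to N6. N6 bears a methyl group and the formal positive charge, and it is single-bonded to N1. N1 bears the formal negative charge and a benzoyl group, attached through the carbonyl carbon. The second molecule, `[CH:2]#[C:4]SC`, is a terminal alkyne: C2 bears one hydrogen, and C4 bears a methylthio group, attached through sulfur.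

The product, `CS[C:4]1=[CH:2][CH2:8][N:6](C)[N:1]1C(=O)c1ccccc1`, contains a five-membered ring with N1 and N6 as neighbours, and it bears no formal charges. In this ring, N1 has bonds to N6, C4 and the carbonyl carbon, while C8 has bonds to N6, C2 and two hydrogens.

The structures are the gas-phase ones throughout, and a solvent model is laid on them in single-point calculations; every barrier is taken from the separated molecules; every barrier here is an electronic energy at B3LYP-D3(BJ)/def2-SVP. This step's barrier stands at 3.6 kcal/mol in the gas phase and at 5.6 kcal/mol in a conductor-like polarizable continuum model of acetonitrile; that makes a shift of +2.0 kcal/mol. Across the 392 steps counted in this class, the median shift of the barrier is +3.7 kcal/mol; eight of ten lie between +1.8 kcal/mol and +6.0 kcal/mol; this step belongs to those counted and lies within that span. With a further step of the class in view, its barrier in the gas phase plus 3.7 kcal/mol stands for the one in the conductor-like model of acetonitrile, plus or minus 2.3 kcal/mol (so far does the span reach from its median); that margin is on the change of medium alone; at 2.3 kcal/mol the margin is over half of the median's 3.7 kcal/mol: the rule says which way the barrier shifts rather than how far. Carried out on this step, the rule gives 3.6 kcal/mol plus 3.7 kcal/mol, that is 7.3 kcal/mol, beside 5.6 kcal/mol computed in the conductor-like model of acetonitrile; the two lie 1.7 kcal/mol apart, inside the margin; without the 3.7 kcal/mol of the rule the gap is 2.0 kcal/mol. This step's gas-phase barrier is better taken from ωB97M-V/def2-TZVP, which on the same geometries gives 10.7 kcal/mol.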